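`CO[C:9](=[CH2:4])[O:6][CH2:3][C:1](c1ccc(Cl)cc1)=[CH2:7]`

We begin with the ring in which the bonds change: six atoms, C4, C9, O6, C3, C1 and C7, strung along one chain in the reactant. On the board we have `CO[C:9](=[CH2:4])[O:6][CH2:3][C:1](c1ccc(Cl)cc1)=[CH2:7]>>CO[C:9]([CH2:4][CH2:7][C:1](c1ccc(Cl)cc1)=[CH2:3])=[O:6]`. C1 carries the chlorophenyl group, and C9 carries the methoxy group. The chain ends C4 and C7 meet: C4-C7 forms, and O6-C3 breaks. Reading across to the product, C9-O6 rises to a double bond and C3-C1 rises to a double bond, while C4-C9 drops to a single bond and C1-C7 drops to a single bond. As drawn, from left to right, this step is a Claisen-type [3,3]-sigmatropic rearrangement of an allyl vinyl or allyl aryl ether, sulfide or amine. In the calculation, the saddle point holds this ring in a boat shape.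

So how high is the barrier? And when we say "the barrier" of one saddle point, which kind of energy do we mean, at which level, and in which medium?

Let us fix a home for the discussion: unless something else is named, an energy here is an electronic energy at ωB97M-V/def2-TZVP on geometries from B3LYP-D3(BJ)/def2-SVP in the gas phase and a barrier is counted from the reactant at its lowest located minimum. From that home, the calculation gives a barrier of 26.0 kcal/mol in electronic energy above the reactant at its lowest located minimum at ωB97M-V/def2-TZVP//B3LYP-D3(BJ)/def2-SVP in the gas phase.

Now we walk through the kinds of energy. The first stop brings a barrier of 24.5 kcal/mol in electronic energy with zero-point energy above the reactant at its lowest located minimum at ωB97M-V/def2-TZVP//B3LYP-D3(BJ)/def2-SVP in the gas phase. Next comes a barrier of 24.3 kcal/mol in enthalpy above the reactant at its lowest located minimum at ωB97M-V/def2-TZVP//B3LYP-D3(BJ)/def2-SVP in the gas phase. One stop on, we write down a barrier of 25.4 kcal/mol in free energy (harmonic, 1 atm) above the reactant at its lowest located minimum at ωB97M-V/def2-TZVP//B3LYP-D3(BJ)/def2-SVP in the gas phase. Giving the low modes their own treatment, we arrive at a barrier of 24.9 kcal/mol in free energy (low modes after Grimme, 1 atm) above the reactant at its lowest located minimum at ωB97M-V/def2-TZVP//B3LYP-D3(BJ)/def2-SVP in the gas phase.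

One choice remains. A standard state is the reference concentration of a dissolved species at which its free energy is counted. On that footing we have a barrier of 25.4 kcal/mol in free energy (harmonic, 1 M) above the reactant at its lowest located minimum at ωB97M-V/def2-TZVP//B3LYP-D3(BJ)/def2-SVP in the gas phase. With both choices made, the board carries a barrier of 24.9 kcal/mol in free energy (low modes after Grimme, 1 M) above the reactant at its lowest located minimum at ωB97M-V/def2-TZVP//B3LYP-D3(BJ)/def2-SVP in the gas phase.

Now we keep the structures and turn to the method: level after level on the same structures (the saddle point and the minima on both sides, from B3LYP-D3(BJ)/def2-SVP), the barrier in electronic energy above the reactant at its lowest located minimum in the gas phase reads 20.8 kcal/mol at B3LYP-D3(BJ)/def2-SVP, 22.6 kcal/mol at B3LYP/6-31G(d), 22.5 kcal/mol at PBE0-D3(BJ)/def2-TZVP, 25.8 kcal/mol at ωB97X-D/def2-TZVP and 26.0 kcal/mol at ωB97M-V/def2-TZVP. Each of these can be held against the level of the geometry itself. We start with the smallest basis on the board: set against B3LYP-D3(BJ)/def2-SVP, B3LYP/6-31G(d)//B3LYP-D3(BJ)/def2-SVP raises the barrier, counted from the reactant at its lowest located minimum, by 1.8 kcal/mol (this shift includes the effect of dropping the dispersion correction); both barriers are in electronic energy in the gas phase. For the next functional, set against B3LYP-D3(BJ)/def2-SVP, PBE0-D3(BJ)/def2-TZVP//B3LYP-D3(BJ)/def2-SVP raises the barrier, counted from the reactant at its lowest located minimum, by 1.7 kcal/mol; both barriers are in electronic energy in the gas phase. And for the one after it, set against B3LYP-D3(BJ)/def2-SVP, ωB97X-D/def2-TZVP//B3LYP-D3(BJ)/def2-SVP raises the barrier, counted from the reactant at its lowest located minimum, by 5.0 kcal/mol; both barriers are in electronic energy in the gas phase.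

Last, we put a continuum around the molecule. We try one solvent: going from the gas phase to a conductor-like polarizable continuum model of toluene at B3LYP-D3(BJ)/def2-SVP, in electronic energy, moves the barrier, counted from the reactant at its lowest located minimum, by 0.4 kcal/mol: the two values count as about the same. With the second model, going from the gas phase to the SMD (solvation model based on density) continuum model of toluene at B3LYP-D3(BJ)/def2-SVP, in electronic energy, moves the barrier, counted from the reactant at its lowest located minimum, by 0.4 kcal/mol: the two values count as about the same. We try the other solvent: going from the gas phase to a conductor-like polarizable continuum model of acetonitrile at B3LYP-D3(BJ)/def2-SVP, in electronic energy, moves the barrier, counted from the reactant at its lowest located minimum, by 0.7 kcal/mol: the two values count as about the same. With its second model, going from the gas phase to the SMD (solvation model based on density) continuum model of acetonitrile at B3LYP-D3(BJ)/def2-SVP, in electronic energy, moves the barrier, counted from the reactant at its lowest located minimum, by 0.6 kcal/mol: the two values count as about the same.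

Where does the step lead? The geometry's own level has a reaction energy of -36.2 kcal/mol in electronic energy between the minima at the two ends of the path at B3LYP-D3(BJ)/def2-SVP in the gas phase. Our home level has a reaction energy of -37.0 kcal/mol in electronic energy between the minima at the two ends of the path at ωB97M-V/def2-TZVP//B3LYP-D3(BJ)/def2-SVP in the gas phase.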